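`[Cl:8][C:6][Cl:7].CC(C)([N+](=O)[O-])[C:1]#[CH:9]>>CC(C)([N+](=O)[O-])[C:1]1=[CH:9][C:6]1([Cl:8])[Cl:7]`

`[Cl:8][C:6][Cl:7].COC(=O)OC(C)(C)[C:1]#[CH:9]>>COC(=O)OC(C)(C)[C:1]1=[CH:9][C:6]1([Cl:8])[Cl:7]`

One class holds both reactions shown: taken from left to right as drawn, either one is an addition of a singlet carbene to an alkyne (a cyclopropene forms).

Both reactions share the carbene and the alkyne end that meets it. On the left-hand side of each stand two separate molecules: the carbene, whose carbon C6 carries Cl7 and Cl8, and a terminal alkyne, with C1 triple-bonded to C9 and the hydrogen on C9. On the right-hand side stands one molecule, a cyclopropene whose three-membered ring consists of C1, C9 and C6, with Cl7 and Cl8 both on C6. Two bonds are new on the right-hand side, C6-C9 and C6-C1. No bond drawn on the left-hand side is gone, and C9-C1, triple on the left-hand side, is drawn double on the right-hand side. The two reactions differ in one group. In the nitro member it is a nitro group, bound through its nitrogen; in the methoxycarbonyloxy member it is a methoxycarbonyloxy group, bound through an oxygen. On both sides of each reaction, this group stands on the carbon that bears two methyl groups and is bonded to C1. Between the group and C1 stands that one carbon.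

A reaction energy is, for both members, the difference between the separate, relaxed molecules of the two sides, left-hand side subtracted from right-hand side; only the medium changes; the reaction energies stay electronic and at B3LYP-D3(BJ)/def2-SVP; reaction energies are ranked with their signs, the more negative being the lower, and not ranked at 1.0 kcal/mol or less apart; the same structures, those optimised in the gas phase, are used in both media. The nitro member's reaction energy in the gas phase amounts to -74.5 kcal/mol, the methoxycarbonyloxy member's to -75.6 kcal/mol; the two differ by 1.1 kcal/mol, with the methoxycarbonyloxy member the lower. The reaction energies in a conductor-like polarizable continuum model of toluene are -73.8 kcal/mol (the nitro member) and -74.9 kcal/mol (the methoxycarbonyloxy member); the difference comes to 1.1 kcal/mol, and the lower value belongs to the methoxycarbonyloxy member. The methoxycarbonyloxy member's reaction energy less the nitro member's equals the energy of an exchange on paper, in which the methoxycarbonyloxy member's reaction runs forwards and the nitro member's backwards. The shifts from the gas phase to the conductor-like model of toluene are +0.7 kcal/mol (the nitro member) and +0.7 kcal/mol (the methoxycarbonyloxy member): the difference stays at -1.1 kcal/mol, the same to the tenth. Within the class (249 counted pairs from 147 reactions), 0.2 kcal/mol is the median size of a difference's change, 0.3 kcal/mol that of a reaction energy's shift; in eight pairs out of ten the change is 0.4 kcal/mol or less; ranking is possible in the gas phase for 101 pairs: in the conductor-like model of toluene the ranking comes out the same in 82, opposite in none, too close to call in 19; this pair was itself counted for the class. If a further pair from the class is to be judged, the difference in the conductor-like model of toluene can be put equal to the one in the gas phase, a rule that is off by 0.4 kcal/mol or less eight times out of ten; the ranking is kept in 82 of 101 ranked pairs; a difference changes by 0.2 kcal/mol in the median, a reaction energy on its own shifts by 0.3 kcal/mol: more, though not twice as much; the accuracy of the continuum model is not what these counts test. In this pair the difference is the same to the tenth at both settings, within the rule's 0.4 kcal/mol; the methoxycarbonyloxy member stays the lower member, in the gas phase and in the conductor-like model of toluene.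

How often such an estimate holds was counted on some computed cases of the class; for further cases it may hold less often.

B3LYP-D3(BJ)/def2-SVP puts the gas-phase reaction energies too low: on the same geometries ωB97M-V/def2-TZVP gives -68.8 kcal/mol for the nitro member and -69.2 kcal/mol for the methoxycarbonyloxy member.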